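`C=[C:1]=[N+:7]=[C-:9][NH:6][C:3](=O)O`

At the saddle point the reacting atoms C1, N7, C9, N6 and C3 form a ring of five atoms, and every bond that changes lies between members of this set. The starting molecule is `C=[C:1]=[N+:7]=[C-:9][NH:6][C:3](=O)O`.

What is bonded to what at the start? C3 is the carbon of the carboxylic acid group and hangs on the nitrogen N6. From N6 the chain runs through C9, drawn with a negative formal charge, to N7, drawn with a positive one, and on to C1, which carries a terminal methylene group.

Which bonds are made and which are lost? One bond forms and one breaks. C3-C1 forms and C3-N6 breaks, so the acid group moves from the nitrogen end of the chain to the carbon end. As drawn, N6-C9 rises to a double bond and C1-N7 drops to a single bond. The product is `C=[C:1]([N:7]=[C:9]=[NH:6])[C:3](=O)O`, in which no atom bears a formal charge.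

How is the energy of this step counted? For everything below, the level is B3LYP-D3(BJ)/def2-SVP in the gas phase and the energies are given in electronic energy, unless something else is named; a barrier is counted from the minimum at the reactant end of the path. The saddle point and the minima on both sides were optimised there, and the two remaining levels are single points on those geometries.

What does the dispersion term do to the climb? In the calculation, at B3LYP-D3(BJ)/def2-SVP, in electronic energy, the D3(BJ) dispersion term lowers the barrier, counted from the minimum at the reactant end of the path, by 1.7 kcal/mol.

What does the change to the third level do? Here the answer is that, set against B3LYP-D3(BJ)/def2-SVP, ωB97M-V/def2-TZVP//B3LYP-D3(BJ)/def2-SVP lowers the barrier, counted from the minimum at the reactant end of the path, by 1.1 kcal/mol, both in electronic energy in the gas phase.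

How high, then, is the barrier at each of the three levels? Computed side by side, on the geometries optimised at B3LYP-D3(BJ)/def2-SVP, the saddle point's and those of the minima on both sides, the barrier in electronic energy above the minimum at the reactant end of the path in the gas phase comes to 51.4 kcal/mol at B3LYP-D3(BJ)/def2-SVP, 53.1 kcal/mol at B3LYP/def2-SVP and 50.3 kcal/mol at ωB97M-V/def2-TZVP.

What of the energy between the two minima? The geometry's own level yields a -33.2 kcal/mol reaction energy in electronic energy between the minima at the two ends of the path at B3LYP-D3(BJ)/def2-SVP in the gas phase. With the dispersion term left out, the step has a -32.3 kcal/mol reaction energy in electronic energy between the minima at the two ends of the path at B3LYP/def2-SVP//B3LYP-D3(BJ)/def2-SVP in the gas phase. The third level assigns it a -36.7 kcal/mol reaction energy in electronic energy between the minima at the two ends of the path at ωB97M-V/def2-TZVP//B3LYP-D3(BJ)/def2-SVP in the gas phase.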